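`c1ccc(O[C:2](/[CH:4]=[CH:5]\[CH:7]=[CH2:9])=[CH2:3])cc1>>c1ccc(O[C:2]2=[CH:4][CH:5]=[CH:7][CH2:9][CH2:3]2)cc1`

`c1ccc([C:2](/[CH:4]=[CH:5]\[CH:7]=[CH2:9])=[CH2:3])nc1>>c1ccc([C:2]2=[CH:4][CH:5]=[CH:7][CH2:9][CH2:3]2)nc1`

Read from left to right, both reactions drawn here are of one class: each is a 6 pi electrocyclic ring closure.

The one change between the two structures is the group on C2: the phenoxy member carries a phenyl ring through an oxygen atom there, and the 2-pyridyl member carries a pyridine ring, joined through the ring carbon next to the ring nitrogen. The rest of the drawing is the same in both members: an open chain of six carbons, in the order C3, C2, C4, C5, C7, C9, with three double bonds in a row. Each reactant is a hexatriene bearing that one group. The middle double bond, C4-C5, is drawn cis. C3 and C9 are the two methylene ends of the chain, and the new bond joins them: C9-C3 forms. No bond breaks outright. C2-C3, C5-C4 and C9-C7 each drop to a single bond; C4-C2 and C7-C5 each rise to a double bond. The changed group sits on C2, which takes on no new bonding partner and stands directly next to C3, one end of the new bond. The phenyl and pyridine rings come through as drawn. Each product is a cyclohexadiene, a six-membered carbon ring with two double bonds, carrying its group on one of the double-bond carbons.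

The zero of both barriers is the reactant at its lowest located minimum; both media use one set of geometries, optimised in the gas phase; the barriers are given in electronic energy, all of them at B3LYP-D3(BJ)/def2-SVP; which barrier is the lower is said only for gaps over 1.0 kcal/mol. The barriers in the gas phase are 26.9 kcal/mol for the phenoxy member and 23.3 kcal/mol for the 2-pyridyl member, a gap of 3.6 kcal/mol with the 2-pyridyl member as the lower. In a conductor-like polarizable continuum model of acetonitrile, the phenoxy member has a barrier of 26.7 kcal/mol and the 2-pyridyl member one of 22.9 kcal/mol; between the two lies a gap of 3.8 kcal/mol, the 2-pyridyl member being the lower. Between the gas phase and the conductor-like model of acetonitrile the two barriers move by -0.2 kcal/mol (the phenoxy member) and -0.4 kcal/mol (the 2-pyridyl member); the gap, the 2-pyridyl member's barrier less the phenoxy member's, goes from -3.6 kcal/mol to -3.8 kcal/mol: a move of 0.2 kcal/mol. Taking the counted pairs of the class together, 108 pairs of 88 reactions, the median size of a barrier's move is 0.2 kcal/mol, that of a gap's move 0.2 kcal/mol; 0.5 kcal/mol or less is the move of eight gaps in ten; of the 74 pairs whose gap is called in the gas phase, the order in the conductor-like model of acetonitrile is the same in 67, the reverse in none and too close to call in 7; this pair is one of those counted. For a further pair of this class, what the gap is in the gas phase serves as the estimate in the conductor-like model of acetonitrile, and eight of ten stay within 0.5 kcal/mol of that; the barriers themselves move no further in this class: 0.2 kcal/mol in the median against 0.2 kcal/mol; the 0.5 kcal/mol comes from the spread of the gaps' moves and says nothing of the error of the continuum model. Here the gap moves by 0.2 kcal/mol, which is within the allowance of 0.5 kcal/mol; and the order stands: the lower barrier is the 2-pyridyl member's in the gas phase and in the conductor-like model of acetonitrile.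

How often such an estimate holds was counted on some computed cases of the class; for further cases it may hold less often.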